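Here is my molecule: `c1(C)[nH]ncc1C(N[C@@H:4](C)[C:5]([N:3]1[CH2:1]CC(CCc2c(N)nc(Cl)nc2C)C[CH2:2]1)=[O:6])=O`

I start at the chlorine on the pyrimidine ring. That ring also carries a methyl and an amino group. An ethylene chain leaves the ring and ends on a piperidine ring. I walk round the piperidine ring and reach C1. C1 takes me to N3. C2 sits on the other side of N3. Now I step off the ring to C5. C5 holds O6 and C4. C4 carries a methyl and an amide nitrogen, and that amide leads on to a methylpyrazole. I stop and go back to C5-N3, the moving part. What happens here is a turn about the carbon-nitrogen bond in a tertiary amide. I note that start and end are drawn alike.

The forecaster, seeing only the drawing and the motion, reasoned that turning C5-N3 meant breaking the overlap between the nitrogen lone pair and the carbonyl, with N3 going pyramidal at the saddle and the bond stretching toward a single bond. C1 and C2 were both ring methylenes and the ring's substituent sat far off on the opposite side, so the forecaster judged the motion a swap of the ring arms with little energy between start and end. An ordinary dialkyl amide in the gas phase served as the yardstick, and the forecaster then looked for what pulled the barrier below it. The branched C4, with its methyl and acylamino group, crowded the ring methylene syn to it, which strained the planar form and eased on twisting. With nothing around the molecule to stabilise the polar planar form, that form lost further ground. The amide hydrogen on the nitrogen attached to C4 could also reach the pyramidal N3 lone pair at the saddle and favour the twisted form. Against all this, a folded contact or internal hydrogen bond in the start minimum might add a little back, and with that the forecaster committed to a barrier and a bond length.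

Now I open the calculation. The origin of both geometries and energies is a neural network potential, OrbMol v2. First I check the bond itself. C5-N3 runs from 1.35 Å in the form it leaves to 1.43 Å at the saddle and to 1.35 Å in the form it reaches. For the axis at the saddle point the forecast came to 1.45 Å, 0.02 Å too long. I move out to the neighbours. The sum of the three bond angles at N3 goes from 360° in the form it leaves to about 330° at the saddle and to 359° in the form it reaches. C5-C4 goes from 1.53 Å through 1.51 Å in the transition state to 1.53 Å. In the form it leaves C5-O6 is 1.23 Å, at the saddle point 1.21 Å, in the form it reaches 1.22 Å. Then I follow the ring arms. In the form it leaves the torsion angle O6-C5-N3-C1 is about 180°, at the transition state 59°, in the form it reaches about 5°. The dihedral angle O6-C5-N3-C2 passes from about 0° through -65° in the transition structure to about 175°. At the transition state C2 and C1 straddle the carbonyl plane and lean toward O6. The side of O6 is held by C2 in the form it leaves and by C1 in the form it reaches. I turn to the energies. The potential approximates ωB97M-V in def2-TZVPD. I set my frame once. The zero is the first minimum, with gas-phase electronic energy. The turn costs a barrier of 15.0 kcal/mol. The path was followed from one starting conformer. I hold that against the forecast. The guess for the barrier, 14.5 kcal/mol, turned out 0.5 kcal/mol too low. I compare the ends. End minus start is 0.6 kcal/mol, too little to call one the lower. I note one last route. Only one of the two paths over the top was followed.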